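In `[CH3:4][OH:8].C1CC([N:5]=[CH2:7])C1>>[CH2:4]=[O:8].C1CC([NH:5][CH3:7])C1`, the groups on the reacting atoms can be read straight from the drawing: a hydroxyl group on C4, and on N5 a four-membered carbon ring. The step drawn here, read from left to right, is an uncatalysed transfer of two hydrogens from an alcohol to an imine. The alcohol is methanol: C4 bears three hydrogens, H4 among them, and O8 bears H8. The imine has a methylene end at C7, double-bonded to N5, and N5 carries no hydrogen. H4 passes from C4 to C7: the H4-C4 bond breaks and the H4-C7 bond forms. H8 passes from O8 to N5: the O8-H8 bond breaks and the H8-N5 bond forms. C4-O8 rises to a double bond in the product formaldehyde. C7-N5 drops to a single bond, and C7 ends as a methyl group on the nitrogen of the amine. Barriers are heights above the separated molecules; the geometries are those optimised in the gas phase, and a solvent model enters by single-point energies on them; one level serves throughout, B3LYP-D3(BJ)/def2-SVP, and the energies are electronic. The barrier of this step is 17.7 kcal/mol in the gas phase, 18.6 kcal/mol in a conductor-like polarizable continuum model of toluene; the shift with the change of medium is +0.9 kcal/mol. Looking at all 167 counted steps of this class, the same change of medium shifts the barrier by +0.8 kcal/mol in the median, and by +0.4 kcal/mol to +1.1 kcal/mol in eight of ten; this step is one of the counted; it lies within that span. With a further step of the class in view, its barrier in the gas phase plus 0.8 kcal/mol stands for the one in the conductor-like model of toluene; the margin that goes with the estimate is 0.4 kcal/mol (so far does the span reach from its median); the margin speaks of the shift alone and leaves open whether the continuum model is right. For the step at hand, 17.7 kcal/mol plus 0.8 kcal/mol gives 18.5 kcal/mol; computed in the conductor-like model of toluene, the barrier is 18.6 kcal/mol, a distance of 0.1 kcal/mol, inside the margin; without the 0.8 kcal/mol of the rule the gap is 0.9 kcal/mol. With the geometries unchanged, a better level, ωB97M-V/def2-TZVP, gives this step a gas-phase barrier of 29.3 kcal/mol.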